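In `COC[C:9](COC/[CH:3]=[CH:1]/[CH:6]=[CH2:2])=[CH2:7]>>COC[C@:9]12COC[C@H:3]1[CH:1]=[CH:6][CH2:2][CH2:7]2` two bonds have to be made, C2-C7 and C3-C9, and no bond has to be broken outright. The remaining changes are changes of bond order: C2-C6 drops to a single bond, C1-C3 drops to a single bond, C7-C9 drops to a single bond, and C6-C1 rises to a double bond. All of these can be read off the reactant `[CH2:2]=[CH:6]/[CH:1]=[CH:3]/COC[C:9](=[CH2:7])COC`, a single open chain that carries every reacting carbon. Its diene runs through C3, C1, C6 and C2, with double bonds at C1-C3 and C2-C6; C2 is a methylene end, and C3 bears the tether that leads to the alkene. That alkene is C7-C9: C7 is a methylene end, and C9 carries a methoxymethyl group besides the tether. The tether from C3 to C9 consists of a methylene group, an ether oxygen and a second methylene group, so three atoms separate these two carbons. The diene ends C2 and C3 bond to the alkene carbons C7 and C9, the connectivity of an intramolecular Diels-Alder reaction. C3-C9 closes a five-membered ring of C3, C9, the two tether methylene carbons and the oxygen. C2-C7 closes a six-membered carbocycle of C3, C1, C6, C2, C7 and C9. In the product `COC[C@@:9]12[CH2:7][CH2:2][CH:6]=[CH:1][C@@H:3]1COC2` the two rings are fused at C3 and C9, and C6-C1 is the one carbon-carbon double bond. C9 is a quaternary carbon that still bears the methoxymethyl group, C3 keeps one hydrogen, and C2 and C7 are adjacent ring methylene groups. How high is the saddle point that connects these two structures?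

No structure was relaxed in a solvent: each number there rests on single points at the gas-phase geometries and is set against the gas phase; energies are electronic, at B3LYP-D3(BJ)/def2-SVP, the barrier counted from the minimum at the reactant end of the path; 0.5 kcal/mol or less counts as about the same. For this ring closure the calculation finds a barrier of 17.5 kcal/mol in the gas phase. In acetonitrile the conductor-like model raises the barrier by 0.7 kcal/mol and SMD raises it by 0.7 kcal/mol. In toluene the conductor-like model raises the barrier by 0.4 kcal/mol and SMD leaves it unchanged to the tenth of a kcal/mol: both count as about the same as in the gas phase. In the conductor-like model the barrier comes out about the same in acetonitrile and in toluene: 0.3 kcal/mol apart. Charges are IAO charges. The labelled atoms are C1, C2, C3 and C6 of the diene and C7 and C9 of the alkene as drawn, and at them C2-C7 and C3-C9 form, C6-C1 rises to a double bond, C2-C6 drops to a single bond, C1-C3 drops to a single bond, and C7-C9 drops to a single bond. The labelled atoms bear about as much charge, whatever its sign, at the transition state as at the reactant end of the path. Of every 100 steps computed alike whose labelled atoms bear about as much charge, signs aside, at the transition state, acetonitrile in the conductor-like model lowers the barrier in 51, leaves it about the same in 33 and raises it in 16: this step is one of the 16 with the higher barrier; in SMD acetonitrile raises this step's barrier.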